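`[NH:3]([C@H:8]([C:4]([N:5]1[C@@H:10]([CH2:1][C@@H](O)[CH2:11]1)[C:2]([NH:6]Cc1ccc(cc1)-c1scnc1C)=O)=[O:9])[C@H]([OH:12])C)C(=O)C1(F)CC1`

The bond that turns is C4-N5, which joins a carbonyl carbon to the nitrogen of a pyrrolidine ring: `[NH:3]([C@H:8]([C:4]([N:5]1[C@@H:10]([CH2:1][C@@H](O)[CH2:11]1)[C:2]([NH:6]Cc1ccc(cc1)-c1scnc1C)=O)=[O:9])[C@H]([OH:12])C)C(=O)C1(F)CC1`. What happens here is a turn about the carbon-nitrogen bond in a tertiary amide. We read the neighbours off the drawing. N5 carries the ring carbons C10 and C11, and C4 carries O9 and C8. On C8 sit the amide nitrogen N3, which bears a fluorinated cyclopropane carbonyl, and a hydroxyethyl arm ending in O12. C10 carries C2, a second amide carbonyl, whose nitrogen N6 holds H6 and a benzyl group with a methylthiazole on its ring. The neural network potential OrbMol v2 supplied coordinates and energies.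

The drawing leaves us several questions. Which groups trade places beside O9? Does N5 fold at the top? Does H6 stay with O9 or find another partner? Do the neighbouring bonds join in? How high is the top, and where does the end lie?

We begin with the groups around the turning bond. The side of O9 is held by C10 in the form it leaves and by C11 in the form it reaches. The torsion angle O9-C4-N5-C11 goes from about 170° in the form it leaves to 50° at the saddle and to about 0° in the form it reaches. In the form it leaves the torsion O9-C4-N5-C10 is about 0°, at the transition state -72°, in the form it reaches about -155°. At the transition state both groups on N5 lean toward O9, one on each face of the carbonyl plane.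

Now we look at the axis and its nitrogen. C4-N5 is 1.34 Å in the form it leaves, 1.43 Å in the transition structure and 1.36 Å in the form it reaches. The sum of the three bond angles at N5 goes from 359° in the form it leaves to about 330° in the transition state and to 356° in the form it reaches.

Next we follow the amide hydrogen on N6. H6···O9 moves from 2.0 Å through 4.4 Å at the saddle to 5.5 Å. The contact H6···O12 is 3.5 Å in the form it leaves, 2.1 Å in the transition state and 2.3 Å in the form it reaches.

We turn to the two arms. C2-C10 turns as well on the way, and the dihedral angle N6-C2-C10-C1 is about 180° in the form it leaves, -137° in the transition structure and about -100° in the form it reaches. The group joined through C4-C8 turns as well, and the dihedral angle N5-C4-C8-N3 reads 180° at the saddle, against about 160° in the form it leaves and about -130° in the form it reaches. C4-C8 moves from 1.52 Å through 1.52 Å at the saddle point to 1.55 Å.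

We finish with the energies. Gas-phase electronic energy is meant, counted from the starting form. The climb costs us a barrier of 17.9 kcal/mol. A single initial conformer lies behind the barrier. The end lies 12.7 kcal/mol above the start. OrbMol v2 was fitted to ωB97M-V/def2-TZVPD. From the end, we face a return barrier of 5.2 kcal/mol. Only one of the two paths over the top was computed.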